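What has to happen to the bonds when this silylated formamide turns into its product, `C[Si:4](C)(C)[N:3](c1ccc(Br)cc1)[CH:2]=[O:7]>>C[Si:4](C)(C)[O:7]/[CH:2]=[N:3]/c1ccc(Br)cc1`?

Start with the two bonds that are made and broken: Si4-O7 forms and Si4-N3 breaks. The step drawn here, read from left to right, is a 1,3-shift of a silyl group from nitrogen to oxygen.

Now take the left-hand structure atom by atom. Si4 carries three methyl groups, and its fourth bond goes to N3. N3 has three neighbours: Si4, the formyl carbon C2 and a benzene ring. That ring bears a bromine atom para to N3, and none of the ring's bonds stands among those that change. C2 also has three neighbours: N3, O7 and one hydrogen. Its bond to O7 is drawn double, and O7 is bonded to C2 alone. No atom carries a formal charge on either side of the reaction.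

Read along the chain Si4, N3, C2, O7. The silicon starts at one end of the three-atom unit N3, C2, O7 and finishes at the other end. The two bonds inside that unit change as well. N3-C2, drawn single on the left, rises to a double bond. C2-O7 drops to a single bond. The three methyl groups stay on Si4, the hydrogen stays on C2 and the brominated ring stays on N3.

What is new on the right is an oxygen O7 bonded to both Si4 and C2, and a nitrogen N3 with just two neighbours, double-bonded to C2 and holding its ring.

Electronic energies in the gas phase, barriers from the reactant at its lowest located minimum; both levels on geometries from B3LYP-D3(BJ)/def2-SVP. This step's barrier is 20.1 kcal/mol at B3LYP-D3(BJ)/def2-SVP and 19.9 kcal/mol at B3LYP-D3(BJ)/def2-TZVP: it moves by -0.2 kcal/mol. Eight of ten of the 77 steps of its class computed alike show a move between -0.9 kcal/mol and -0.1 kcal/mol, with a median of -0.5 kcal/mol: this step lies inside that span. What to allow for on a next step of this class computed alike: 0.4 kcal/mol around the barrier at B3LYP-D3(BJ)/def2-SVP with the class's median added, as in eight of ten or more of these steps. For this step the sum is 19.6 kcal/mol and the barrier at B3LYP-D3(BJ)/def2-TZVP 19.9 kcal/mol: 0.3 kcal/mol apart, within the allowance.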